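`C[CH:8]=[O:5].C[C:2]1([CH3:7])O[CH2:1]1`

A methyl group and a hydrogen sit on the carbonyl carbon C8 of acetaldehyde, and two methyl groups sit on the ring carbon C2 of the three-membered oxygen ring in its partner, next to the ring methylene C1: `C[CH:8]=[O:5].C[C:2]1([CH3:7])O[CH2:1]1>>C[CH:8]([OH:5])[CH2:1]O[C:2](C)=[CH2:7]`. The steps classed with this one are steps that start from two molecules, taken from a public data set and computed anew; they share one pattern of bonds with it: a carbon-carbon bond forms, a hydrogen-oxygen bond forms, a carbon-carbon bond breaks, a carbon-hydrogen bond breaks, a carbon-carbon single bond becomes a double bond and a carbon-oxygen double bond becomes a single bond. Of a structure only the changing bonds, and which of them have an atom in common, decide on membership; 10 non-hydrogen atoms is the largest member's size. C7 is one of the two methyl carbons on C2, and H7 is one of the three hydrogens on C7. Beside C7, C2 bears a second methyl group and the ring oxygen, which is also bonded to C1. In acetaldehyde, O5 is the carbonyl oxygen, double-bonded to C8. The C2-C1 bond breaks, and this opens the three-membered ring at its carbon-carbon edge. The C1-C8 bond forms between the ring methylene carbon and the carbonyl carbon. The C7-H7 bond breaks and the H7-O5 bond forms, leaving H7 on the carbonyl oxygen. The C2-C7 bond rises to a double bond, and the C8-O5 bond drops to a single bond. At the saddle point the reacting atoms form a ring of six atoms. The product is an open chain: C8 now bears a hydroxyl group and C1, C1 is a methylene between C8 and the oxygen, and C2 bears that oxygen, its methyl group and the methylene end C7. In this class two molecules meet at the saddle point; its barriers here are measured from the separated molecules, at B3LYP-D3(BJ)/def2-SVP, on that level's own geometries and harmonic frequencies, each gas ideal at 1 atm, 298.15 K. The Gibbs free energy of activation is the electronic barrier plus the changes in zero-point energy and thermal enthalpy, plus the entropy term, which is minus the temperature times the change in entropy. This step's barrier is 52.5 kcal/mol in electronic energy and 63.8 kcal/mol in free energy: a correction of +11.3 kcal/mol. Two molecules become one unit at the saddle point, so free motion turns into vibration: the entropy term alone comes to +13.2 kcal/mol. Among 48 steps of this class the correction runs from +8.5 kcal/mol to +12.5 kcal/mol in four cases of five, with +10.3 kcal/mol as its median; the step told here lies inside that range. For a further step of the class: its electronic barrier plus 10.3 kcal/mol, margin 2.2 kcal/mol: enough in at least four of five counted steps. Here: 62.8 kcal/mol by the sum, 63.8 kcal/mol by the calculation: 1.0 kcal/mol apart, inside the margin.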